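Student: How high is the barrier when `[CH2:1]=[CH:8][O:2][CH2:5]/[CH:3]=[CH:7]\c1cccc(C#N)c1` rearranges to `C=C[C@H](CC=O)c1cccc(C#N)c1` through a boat, and what does the saddle point look like?

Tutor: Let me begin with what a forecaster thought on seeing only the drawn structures. The forecaster pictured a pericyclic shift running in one go through a cyclic array of six atoms. The forecaster reasoned that the aryl group on C7 is conjugated with the neighbouring double bond in the reactant, and that this conjugation would be largely given up as C7 becomes tetrahedral. That loss was expected to add to the cost of reaching the saddle point. The cyano group was thought to matter only mildly from its meta position. The forecaster argued that the boat would pay an eclipsing penalty of its own. The barrier was therefore expected to lie somewhat above that of an unsubstituted aliphatic case. On geometry, the forecaster assumed that the carbon-oxygen bond would be stretched while the new carbon-carbon bond would still be long. The forecaster thought that a boat would keep the two termini apart. From this the forecaster concluded that the saddle point should lie midway between reactant and product.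

Now read the structures yourself. In `N#Cc1cccc(/[CH:7]=[CH:3]\[CH2:5][O:2][CH:8]=[CH2:1])c1` the oxygen O2 links the methylene carbon C5 to the vinyl carbon C8. In `N#Cc1cccc([C@@H:7]([CH2:1][CH:8]=[O:2])[CH:3]=[CH2:5])c1` C7 carries the aryl ring, the new methylene C1 and the vinyl group made of C3 and C5. So C1-C7 forms and O2-C5 breaks. C8-O2 rises to a double bond, as does C5-C3, while C1-C8 drops to a single bond, as does C3-C7. The reacting atoms make a ring of six atoms at the saddle point, in a boat shape.

Take the geometry bond by bond. The carbon-carbon contact ends up as a C1-C7 distance of 1.54 Å at the product end of the path, and the optimised saddle point has a C1-C7 distance of 2.49 Å at the transition state. For this contact, the forecast of 2.28 Å for C1-C7 is 0.21 Å shorter than the calculated value. The ether link starts from an O2-C5 distance of 1.42 Å at the reactant end of the path, and the calculation finds an O2-C5 distance of 2.02 Å at the transition state. The forecast of 1.97 Å for O2-C5 is 0.05 Å shorter than the calculated value and counts as a hit.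

How far have the two bonds come electronically? A word on conventions: the charges are IAO charges and the bond orders are of Wiberg's kind, in the IAO basis, at B3LYP-D3(BJ)/def2-SVP. By that measure, C1-C7 has covered 28% of the way to its product bond order at the transition state, whereas O2-C5 has covered 63% of the way to its product bond order. Also, on average the two forming and breaking bonds stand at 45% of their change in bond order. On the position along the path, the blind forecast that the transition state would be central holds: the transition state is central.

That leaves the energy. The convention is this: what follows is electronic energy at ωB97M-V/def2-TZVP on geometries from B3LYP-D3(BJ)/def2-SVP in the gas phase wherever nothing else is named, with each barrier counted from the minimum at the reactant end of the path. The product side comes with a reaction energy in electronic energy between the minima at the two ends of the path at ωB97M-V/def2-TZVP//B3LYP-D3(BJ)/def2-SVP in the gas phase that comes to -15.3 kcal/mol. The climb to the boat comes out as a 40.5 kcal/mol barrier in electronic energy above the minimum at the reactant end of the path at ωB97M-V/def2-TZVP//B3LYP-D3(BJ)/def2-SVP in the gas phase. Against that value, the blind forecast of 31.0 kcal/mol for the barrier in electronic energy above the minimum at the reactant end of the path at ωB97M-V/def2-TZVP//B3LYP-D3(BJ)/def2-SVP in the gas phase lies 9.5 kcal/mol under the calculated value.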